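Two bonds have to form in `CS(=O)(=O)[N:9]=[N+:2]=[N-:4].FC(F)C[C:5]#[CH:1]>>CS(=O)(=O)[n:9]1[n:2][n:4][cH:1][c:5]1CC(F)F`: N9-C5 and N4-C1. No bond is drawn as breaking. N9 is the azide nitrogen that carries the methanesulfonyl group, and N4 is the terminal nitrogen at the other end of the azide. C1 is the alkyne carbon that bears hydrogen, and C5 is the alkyne carbon that bears the difluoroethyl group. The product holds a five-membered ring made of three nitrogens and two carbons.

As drawn, from left to right, this step is a 1,3-dipolar cycloaddition of an azide to an alkyne.

How high is the climb to the saddle point, and does that question have one answer or several? Unless something else is named, barriers are counted from the separated molecules and given in electronic energy, in the gas phase, at ωB97M-V/def2-TZVP//B3LYP-D3(BJ)/def2-SVP. The calculation assigns this saddle point a barrier of 18.5 kcal/mol at ωB97M-V/def2-TZVP//B3LYP-D3(BJ)/def2-SVP in the gas phase, in electronic energy, above the separated molecules.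

What becomes of that number once the molecules vibrate? Zero-point energy is the vibrational energy that a molecule retains even in its lowest vibrational state. With this term in the count, the same saddle point has a barrier of 19.4 kcal/mol at ωB97M-V/def2-TZVP//B3LYP-D3(BJ)/def2-SVP in the gas phase, in electronic energy with zero-point energy, above the separated molecules. The barrier, counted from the separated molecules, moves by 0.9 kcal/mol when electronic energy with zero-point energy takes the place of electronic energy at B3LYP-D3(BJ)/def2-SVP in the gas phase: the two values count as about the same.

What does enthalpy make of the step? Here the computed value is a barrier of 18.9 kcal/mol at ωB97M-V/def2-TZVP//B3LYP-D3(BJ)/def2-SVP in the gas phase, in enthalpy, above the separated molecules. The barrier, counted from the separated molecules, moves by 0.4 kcal/mol when enthalpy takes the place of electronic energy at B3LYP-D3(BJ)/def2-SVP in the gas phase: the two values count as about the same.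

And free energy? Treated harmonically, the step shows a barrier of 32.6 kcal/mol at ωB97M-V/def2-TZVP//B3LYP-D3(BJ)/def2-SVP in the gas phase, in free energy (harmonic, 1 atm), above the separated molecules. The barrier, counted from the separated molecules, rises by 14.1 kcal/mol when free energy (harmonic, 1 atm) takes the place of electronic energy at B3LYP-D3(BJ)/def2-SVP in the gas phase.

Does the handling of the low modes matter? Their separate treatment yields a barrier of 33.3 kcal/mol at ωB97M-V/def2-TZVP//B3LYP-D3(BJ)/def2-SVP in the gas phase, in free energy (low modes after Grimme, 1 atm), above the separated molecules.

What does a change of standard state do? The harmonic route now comes to a barrier of 30.7 kcal/mol at ωB97M-V/def2-TZVP//B3LYP-D3(BJ)/def2-SVP in the gas phase, in free energy (harmonic, 1 M), above the separated molecules. The route with treated low modes comes to a barrier of 31.4 kcal/mol at ωB97M-V/def2-TZVP//B3LYP-D3(BJ)/def2-SVP in the gas phase, in free energy (low modes after Grimme, 1 M), above the separated molecules.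

What do other levels give when the geometries stay as they are? One set of structures, the saddle point and the minima on both sides as optimised at B3LYP-D3(BJ)/def2-SVP, gives a barrier in electronic energy above the separated molecules in the gas phase of 10.3 kcal/mol at B3LYP-D3(BJ)/def2-SVP, 15.2 kcal/mol at M06-2X/6-31G(d), 21.5 kcal/mol at M06-2X/def2-TZVP and 18.5 kcal/mol at ωB97M-V/def2-TZVP.

How far does each of the two remaining levels stand from the one that made the geometries? Set against B3LYP-D3(BJ)/def2-SVP, M06-2X/6-31G(d)//B3LYP-D3(BJ)/def2-SVP raises the barrier, counted from the separated molecules, by 4.9 kcal/mol; both barriers are in electronic energy in the gas phase. Set against B3LYP-D3(BJ)/def2-SVP, M06-2X/def2-TZVP//B3LYP-D3(BJ)/def2-SVP raises the barrier, counted from the separated molecules, by 11.2 kcal/mol; both barriers are in electronic energy in the gas phase.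

Where does the step lead?

The step has a reaction energy of -59.5 kcal/mol at B3LYP-D3(BJ)/def2-SVP in the gas phase, in electronic energy, between the minima at the two ends of the path.

The step has a reaction energy of -60.1 kcal/mol at ωB97M-V/def2-TZVP//B3LYP-D3(BJ)/def2-SVP in the gas phase, in electronic energy, between the minima at the two ends of the path.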